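Let us begin with what sits on and around the reacting atoms in `C1COC([C:3]#[N+:5][S-:1])O1.c1coc([C:8]#[N:6])n1>>c1coc(-[c:8]2[s:1][n:5][c:3](C3OCCO3)[n:6]2)n1`. On the left, C3 carries a saturated ring with two oxygens in it, and C3 is triple-bonded to N5. N5 bears the formal positive charge, and its neighbour S1 bears the formal negative charge. In the other molecule, C8 is triple-bonded to N6, and C8 carries a ring holding an oxygen and a nitrogen. Each of these two rings has five members. Now look at the right-hand side: C3-N6 is a new bond, S1-C8 is a new bond, and a ring closes through S1, N5, C3, N6 and C8.

The step drawn here, read from left to right, is a 1,3-dipolar cycloaddition of a nitrile sulfide to a cyano group.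

How high is the barrier of this step? And when you quote "the barrier", which number do you mean? You need a convention before you can answer: unless something else is named, barriers are counted from the separated molecules and given in electronic energy, in the gas phase, at ωB97M-V/def2-TZVP//B3LYP-D3(BJ)/def2-SVP. The saddle point then has a 2.1 kcal/mol barrier at ωB97M-V/def2-TZVP//B3LYP-D3(BJ)/def2-SVP in the gas phase, in electronic energy, above the separated molecules.

What happens when you change the kind of energy? Zero-point energy is the vibrational energy that every molecule keeps in its lowest state. Including it, the calculation has a 2.9 kcal/mol barrier at ωB97M-V/def2-TZVP//B3LYP-D3(BJ)/def2-SVP in the gas phase, in electronic energy with zero-point energy, above the separated molecules. Enthalpy is the next stop, with a 2.6 kcal/mol barrier at ωB97M-V/def2-TZVP//B3LYP-D3(BJ)/def2-SVP in the gas phase, in enthalpy, above the separated molecules. Then comes free energy, where you find a 15.6 kcal/mol barrier at ωB97M-V/def2-TZVP//B3LYP-D3(BJ)/def2-SVP in the gas phase, in free energy (harmonic, 1 atm), above the separated molecules. Treat the low modes differently and you have a 16.5 kcal/mol barrier at ωB97M-V/def2-TZVP//B3LYP-D3(BJ)/def2-SVP in the gas phase, in free energy (low modes after Grimme, 1 atm), above the separated molecules. And the standard state? Switching it gives a 13.7 kcal/mol barrier at ωB97M-V/def2-TZVP//B3LYP-D3(BJ)/def2-SVP in the gas phase, in free energy (harmonic, 1 M), above the separated molecules. With both changes in place, the calculation arrives at a 14.6 kcal/mol barrier at ωB97M-V/def2-TZVP//B3LYP-D3(BJ)/def2-SVP in the gas phase, in free energy (low modes after Grimme, 1 M), above the separated molecules.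

Now, where does the count start? Every value so far began at the separated molecules. The two partners also form a complex, and that minimum gives you a second starting point. From this complex you get a 10.4 kcal/mol barrier at ωB97M-V/def2-TZVP//B3LYP-D3(BJ)/def2-SVP in the gas phase, in electronic energy, above the complex of the two partners. In free energy, the same complex gives a 13.5 kcal/mol barrier at ωB97M-V/def2-TZVP//B3LYP-D3(BJ)/def2-SVP in the gas phase, in free energy (harmonic, 1 M), above the complex of the two partners.

Where does the step lead?

The step has a -51.7 kcal/mol reaction energy at B3LYP-D3(BJ)/def2-SVP in the gas phase, in electronic energy, between the minima at the two ends of the path.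

It also has a -58.3 kcal/mol reaction energy at ωB97M-V/def2-TZVP//B3LYP-D3(BJ)/def2-SVP in the gas phase, in electronic energy, between the minima at the two ends of the path.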